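In `CC(C)/[CH:6]=[CH:7]/[CH:3]=[CH:4]\[CH:5]=[C:8]=O>>CC(C)[C@@H:6]1[CH:7]=[CH:3][CH:4]=[CH:5][C:8]1=O` the one bond that has to be made is C8-C6, and no pair of bonded atoms comes apart. The step drawn here, read from left to right, is a six-electron ring closure of a dienylketene to a cyclohexa-2,4-dienone. The reactant is an open chain running from C6 through C7, C3, C4 and C5 to C8. C8 is the ketene carbon, double-bonded to oxygen and to C5, and it carries no hydrogen. At the other end of the chain, C6 carries one hydrogen and an isopropyl group. Two further double bonds lie in the chain, C4-C3 and C7-C6, and single bonds link them to each other and to the ketene unit. C4-C3 is drawn cis, with C5 and C7 on the same side. C7-C6 is drawn trans, with C3 and the isopropyl group on opposite sides. The product is a cyclic ketone with a six-membered carbon ring. C8 is its carbonyl carbon, and C6 is a stereocentre bearing hydrogen, the isopropyl group, C7 and C8. C8-C5 drops to a single bond, C4-C3 drops to a single bond, and C7-C6 drops to a single bond. C5-C4 rises to a double bond, and C3-C7 rises to a double bond. Electronic energies in the gas phase are used throughout; one set of geometries, optimised at B3LYP-D3(BJ)/def2-SVP, serves both levels; reaction energies are differences between the reactant and the product, each at its lowest located minimum. This step's reaction energy reads -23.6 kcal/mol at B3LYP-D3(BJ)/def2-SVP and -20.0 kcal/mol at B3LYP-D3(BJ)/def2-TZVP: a shift of +3.6 kcal/mol. Among the 127 steps counted for this class, the shift has its median at +3.3 kcal/mol; +2.5 kcal/mol to +4.2 kcal/mol holds eight of ten; among those counted, this step lies inside that span. As to a further step of the class, the class's rule gives that step's reaction energy at B3LYP-D3(BJ)/def2-TZVP as the one at B3LYP-D3(BJ)/def2-SVP plus 3.3 kcal/mol, give or take 0.9 kcal/mol, as far as that span reaches from the median; it is the shift's spread that the margin measures: how near either level comes to the true value is another matter. This step by the rule: -23.6 kcal/mol plus 3.3 kcal/mol comes to -20.3 kcal/mol; the calculation at B3LYP-D3(BJ)/def2-TZVP has -20.0 kcal/mol; the difference, 0.3 kcal/mol, is inside the margin.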